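`COC(=O)c1ccc([S@:8]([CH2:3][CH:1]=[CH2:5])=[O:9])cc1`

Start with the ring: at the saddle point the reacting atoms form a ring of five, S8, O9, C5, C1 and C3, and every bond that changes in this step lies in it. The step as drawn is `COC(=O)c1ccc([S@:8]([CH2:3][CH:1]=[CH2:5])=[O:9])cc1>>COC(=O)c1ccc([S:8][O:9][CH2:5][CH:1]=[CH2:3])cc1`. The step drawn here, read from left to right, is a [2,3]-sigmatropic rearrangement of an allylic sulfoxide or selenoxide (the Mislow-Evans type).

Left side: a sulfoxide. S8 carries three groups as drawn: O9 on a sulfur-oxygen double bond, an allyl chain through C3, and a benzene ring. S8 is a stereocentre, with its configuration marked in the drawing. The chain runs C3, C1, C5: C3 is a methylene group, C1 bears one hydrogen, and C5 is a methylene end joined to C1 by the double bond.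

Right side: the same atoms joined in a new order, a sulfenate ester. S8 now has two neighbours, the benzene ring and O9. O9 sits between S8 and C5, and the allyl chain hangs from its other end. No stereocentre is marked in this product.

Now the bond list. C5-O9 forms, the one new bond of the step. C3-S8 breaks, the one bond lost. The other three changes are changes of order: C1-C3 rises to a double bond, C5-C1 drops to a single bond, and S8-O9 drops to a single bond. So the double bond of the chain moves along it, and the chain swaps its point of attachment: C3 on the left, C5 on the right.

What the reacting atoms bear: the allyl chain has no substituent, so C3, C1 and C5 carry hydrogens and nothing else beyond the chain's own bonds. O9 has no group of its own on the left. The one group on the reacting atoms is the benzene ring on S8. Across that ring, para to the sulfur, sits a methyl ester group, with its carbonyl carbon bonded directly to the ring. The ring, the ester and the bond from sulfur to the ring are the same on both sides of the arrow.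

A bond's progress is the share made of its change in Wiberg bond order from end to end of the path; the energies, electronic, in the gas phase, at B3LYP-D3(BJ)/def2-SVP, count from the minimum at the reactant end of the path. This step's barrier is 10.9 kcal/mol and its reaction energy -10.7 kcal/mol. The saddle point has C5-O9 at 2.13 Å (bond order 0.33) and C3-S8 at 2.48 Å (bond order 0.33). 46%: so far, on the mean, the two forming and breaking bonds have come at the saddle point; over 43 steps of the class, computed alike, the median is 45%, and the middle eight tenths run from 39% to 48%: this step lies inside that span. Cut in two at their median reaction energy, -10.6 kcal/mol, these steps part so: the more downhill half has its saddle points at a median of 42%, the other half at 47%: in this class the bonds have come less far at the saddle points of the more downhill steps; this step is of the more downhill half. Its class beside two others computed alike, in the order of their median reaction energies; each gives that median and the median of how far the bonds have come at the saddle points: a retro-Diels-Alder loss of dinitrogen from the bicyclic adduct of an azine and an alkene, 208 steps: -35.3 kcal/mol, 39%; this step's class, 43 steps: -10.6 kcal/mol, 45%; a 1,3-dipolar cycloaddition of nitrous oxide to an alkene, 75 steps: +0.9 kcal/mol, 42%. A next step of this step's class has 6 points to allow for around the class's median: eight of ten or more of its steps keep within that; less far the more downhill that next step is. Oxidised sulfur needs a larger basis than def2-SVP. With the geometries unchanged, a better level, ωB97M-V/def2-TZVP, gives this step a barrier of 23.2 kcal/mol and a reaction energy of -0.7 kcal/mol. At ωB97M-V/def2-TZVP the median reaction energy for this step's class would be about -2 kcal/mol in place of -10.6 kcal/mol. At ωB97M-V/def2-TZVP the median reaction energy for the 1,3-dipolar cycloaddition of nitrous oxide to an alkene would be about -5 kcal/mol in place of +0.9 kcal/mol, so over half of the steps counted for it are downhill, not uphill. In solution an allylic sulfoxide is as a rule more stable than its sulfenate, so that rearrangement usually runs slightly uphill.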